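When this chlorinated diene meets this aldehyde, what different paths are open to the pair, and how do their transition states compare?

Let us begin with what never changes: the starting structures. One is the diene `Cl/[CH:1]=[CH:4]/[CH:8]=[CH2:9]`, with chlorine on C1 and a chain that runs C1, C4, C8, C9. The other is the aldehyde `Fc1cccc(C[CH:2]=[O:6])c1`, whose double bond C2-O6 stands on a methylene group carrying the fluorinated ring. What differs is which end of the diene goes to which end of the aldehyde.

One pairing is drawn here: `Cl/[CH:1]=[CH:4]/[CH:8]=[CH2:9].Fc1cccc(C[CH:2]=[O:6])c1>>Fc1cccc(C[C@@H:2]2[CH2:9][CH:8]=[CH:4][C@H:1](Cl)[O:6]2)c1`. C9-C2 forms and C1-O6 forms, and the paths of this pairing carry the name meta. The other pairing exchanges the partners: `Cl/[CH:1]=[CH:4]/[CH:8]=[CH2:9].Fc1cccc(C[CH:2]=[O:6])c1>>Fc1cccc(C[C@H:2]2[C@@H:1](Cl)[CH:4]=[CH:8][CH2:9][O:6]2)c1`. Now C1-C2 forms and C9-O6 forms, and these paths carry the name ortho.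

Each pairing then comes in an endo and an exo form, with the same bonds forming. The meta products, `Fc1cccc(C[C@@H:2]2[CH2:9][CH:8]=[CH:4][C@H:1](Cl)[O:6]2)c1` for endo and `Fc1cccc(C[C@H:2]2[CH2:9][CH:8]=[CH:4][C@H:1](Cl)[O:6]2)c1` for exo, differ in their configuration at C2. The ortho products, `Fc1cccc(C[C@@H:2]2[O:6][CH2:9][CH:8]=[CH:4][C@@H:1]2Cl)c1` for endo and `Fc1cccc(C[C@H:2]2[O:6][CH2:9][CH:8]=[CH:4][C@@H:1]2Cl)c1` for exo, differ at C2 as well. Every product holds a six-membered ring built from O6, C2 and the four diene carbons. C2-O6, C1-C4 and C8-C9 drop to single bonds, and C8-C4 rises to a double bond. At each transition state the reacting atoms form a ring of six atoms.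

That leaves us with some open questions. How far have the new bonds come on each path? How high is each barrier? How evenly do the two new bonds advance?

We need two conventions before any numbers. Here the charges are IAO charges and the bond orders are of Wiberg's kind, in the IAO basis, at B3LYP-D3(BJ)/def2-SVP. Also, energies are given in electronic energy at ωB97M-V/def2-TZVP//B3LYP-D3(BJ)/def2-SVP in the gas phase and a barrier is counted from the separated molecules, unless something else is named.

Take the endo meta path: the two forming bonds have made 39% of their change in bond order on average at the transition state of the endo meta path. This saddle point comes with a barrier of 22.5 kcal/mol in electronic energy above the separated molecules at ωB97M-V/def2-TZVP//B3LYP-D3(BJ)/def2-SVP in the gas phase on the endo meta path.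

Its exo partner forms the same bonds: the two forming bonds have made 40% of their change in bond order on average at the transition state of the exo meta path. Here the calculation arrives at a barrier of 23.1 kcal/mol in electronic energy above the separated molecules at ωB97M-V/def2-TZVP//B3LYP-D3(BJ)/def2-SVP in the gas phase on the exo meta path.

Now we turn to the ortho pairing: the two forming bonds have made 42% of their change in bond order on average at the transition state of the endo ortho path. That structure has a barrier of 23.5 kcal/mol in electronic energy above the separated molecules at ωB97M-V/def2-TZVP//B3LYP-D3(BJ)/def2-SVP in the gas phase on the endo ortho path.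

Then comes its exo partner: the two forming bonds have made 42% of their change in bond order on average at the transition state of the exo ortho path. The computed structure shows a barrier of 23.9 kcal/mol in electronic energy above the separated molecules at ωB97M-V/def2-TZVP//B3LYP-D3(BJ)/def2-SVP in the gas phase on the exo ortho path.

Now put the two meta paths side by side: the barrier in electronic energy above the separated molecules at ωB97M-V/def2-TZVP//B3LYP-D3(BJ)/def2-SVP in the gas phase of the endo meta path and that of the exo meta path lie 0.6 kcal/mol apart, which counts as about the same. The endo meta path and the exo meta path lie too close to name a winner. Across the two pairings, the barrier in electronic energy above the separated molecules at ωB97M-V/def2-TZVP//B3LYP-D3(BJ)/def2-SVP in the gas phase on the endo meta path, 22.5 kcal/mol, and that on the endo ortho path, 23.5 kcal/mol, are about the same. The barrier in electronic energy above the separated molecules at ωB97M-V/def2-TZVP//B3LYP-D3(BJ)/def2-SVP in the gas phase on the exo ortho path, 23.9 kcal/mol, is higher than that on the endo meta path, 22.5 kcal/mol. The series as a whole shows a range of 1.4 kcal/mol between the lowest and the highest value of the barrier in electronic energy above the separated molecules at ωB97M-V/def2-TZVP//B3LYP-D3(BJ)/def2-SVP in the gas phase in the series.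

What sets the transition states apart? Start with how evenly the two new bonds advance: in rising order of the synchronicity at the transition state: the endo meta path, 0.65; the exo meta path, 0.76; the endo ortho path, 0.91, and the exo ortho path, 0.93, about the same.

Which bond has come further on the meta paths? C9-C2 is further along than C1-O6 at the transition state of the endo meta path, and at the transition state of the exo meta path, C1-O6 is less advanced than C9-C2.

Where does each saddle point lie along its path? The transition state of the endo meta path is early, while the transition state of the exo meta path is central. For the ortho pairing, the transition state of the endo ortho path is central, and the transition state of the exo ortho path is central.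

What charges do the two carbons carry as they bond to each other? The endo meta structure has C9 with a charge of -0.29 e at the transition state of the endo meta path beside C2 with a charge of 0.17 e. The endo ortho structure has C1 with a charge of -0.17 e at the transition state of the endo ortho path beside C2 with a charge of 0.17 e.

And what about the products at the end of each path? In rising order of the reaction energy in electronic energy between the separate, relaxed molecules of the two sides at ωB97M-V/def2-TZVP//B3LYP-D3(BJ)/def2-SVP in the gas phase: the exo meta path, -33.5 kcal/mol; the endo meta path, -31.4 kcal/mol; the exo ortho path, -30.3 kcal/mol; the endo ortho path, -29.2 kcal/mol.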